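`C/[N+:3]([O-:5])=[CH:2]/c1cccc(C(F)(F)F)c1.FC(F)(F)[C:7]#[CH:8]`

Start with the ring. Five atoms make it: C2, N3 and O5 in one molecule, C7 and C8 in the other. Here is the reaction as drawn: `C/[N+:3]([O-:5])=[CH:2]/c1cccc(C(F)(F)F)c1.FC(F)(F)[C:7]#[CH:8]>>C[N:3]1[O:5][C:7](C(F)(F)F)=[CH:8][C@H:2]1c1cccc(C(F)(F)F)c1`. As drawn, from left to right, this step is a 1,3-dipolar cycloaddition of a nitrone to an alkyne.

I read the atoms one by one. N3 carries the positive charge and a methyl group. O5 is bonded to N3 and carries the negative charge. C2 is double-bonded to N3. It holds one hydrogen and a benzene ring with a trifluoromethyl group on it. That settles one molecule. In the other, C7 and C8 share a triple bond. C7 holds a trifluoromethyl group. C8 holds a hydrogen.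

Now the right-hand side. C2 is bonded to C8. O5 is bonded to C7. So two bonds form: C2-C8 and O5-C7. They close the ring. C2-N3 drops to a single bond. C7 and C8 share a double bond in the drawn product. The trifluoromethyl group stays on C7, so the carbon that carries it is the one that takes the oxygen. N3 keeps its methyl group and its bond to O5. C2 keeps its hydrogen and its benzene ring. The drawing has lost both formal charges.

I have the bonds. Now I walk the path from the reactant end. Energies are given in electronic energy at B3LYP-D3(BJ)/def2-SVP in the gas phase and a barrier is counted from the complex of the two partners, unless something else is named. The charges are IAO charges and the bond orders are of Wiberg's kind, in the IAO basis.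

I look at the pair C2 and C8, and the pair O5 and C7. At 4% of the stretch of the path in which the bonds change, the electronic energy at B3LYP-D3(BJ)/def2-SVP in the gas phase is 5.8 kcal/mol above the complex of the two partners, with C2-C8 at 2.68 Å (bond order 0.06), O5-C7 at 2.43 Å (0.07).

Next I want the saddle point. Where does the transition state lie? 44% of the stretch of the path in which the bonds change lies before the transition state. Is it early or late? Early or late is judged here by the bond orders: on average the two forming bonds have come 32% of their way at the transition state (early under 40%, late over 60%), which makes it early; the place on the way, in per cent of the stretch, is a second measure. How high is the barrier? The calculation finds a 14.1 kcal/mol barrier at B3LYP-D3(BJ)/def2-SVP in the gas phase, in electronic energy, above the complex of the two partners. Next to it stands a 15.6 kcal/mol barrier at ωB97M-V/def2-TZVP//B3LYP-D3(BJ)/def2-SVP in the gas phase, in electronic energy, above the complex of the two partners. The path has a single stage.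

I go on past the saddle point and return to C2-C8 and O5-C7. At 98% of the stretch of the path in which the bonds change, the electronic energy at B3LYP-D3(BJ)/def2-SVP in the gas phase is 27.4 kcal/mol below the complex of the two partners, with C2-C8 at 1.60 Å (bond order 0.94), O5-C7 at 1.43 Å (0.98). At 98% of that stretch the path is not yet at its end: the energy there lies 12.6 kcal/mol above the minimum at the product end of the path. The calculation gives a -40.0 kcal/mol reaction energy at B3LYP-D3(BJ)/def2-SVP in the gas phase, in electronic energy, between the minima at the two ends of the path.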